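Student: What has to happen at each atom in `Fc1cc(F)cc([C:9]#[CH:5])c1.C[B:1](C)[Cl:7]>>C[B:1](C)/[C:9](c1cc(F)cc(F)c1)=[CH:5]\[Cl:7]`, and what does it cost?

Tutor: Let us read the drawing before anything else. The step drawn here, read from left to right, is a haloboration of an alkyne, boron and the halogen adding to one side over four centres. Partner A is `[CH:5]#[C:9]c1cc(F)cc(F)c1`, which bears C5 and C9, and partner B is `C[B:1](C)[Cl:7]`, which bears B1 and Cl7. In partner A, C9 carries the aromatic ring with its two fluorines, and C5 carries one hydrogen; the two carbons are joined by a triple bond. In partner B, B1 carries two methyl groups and Cl7. Now compare the right side. B1 sits on C9, Cl7 sits on C5, and the hydrogen stays on C5. The bond between C9 and C5 is drawn double there. The bonds on our list are therefore few: C9-B1 forms, C5-Cl7 forms, and B1-Cl7 breaks.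

That leaves several open questions. Does an intermediate stand between the two ends? What does the structure at the saddle point look like? Which partner hands over electrons, and what does it cost to bend each one into shape?

Take the path itself. The path runs in one stage. The saddle point has lengths of 1.76 Å for C9-B1 and 2.36 Å for C5-Cl7 and 2.02 Å for B1-Cl7 at the transition state. For comparison, the calculation has B1-Cl7 at 1.79 Å at the reactant end of the path, C9-B1 at 1.59 Å at the product end of the path and C5-Cl7 at 1.75 Å.

Lengths alone leave progress open, and for that we turn to bond orders. Note that by bond order is meant the Wiberg bond order in the IAO basis, by charge the IAO charge, at B3LYP-D3(BJ)/def2-SVP. Which of the two new bonds has come further? At the transition state, C9-B1 is further along than C5-Cl7: the bond order of C5-Cl7 at the transition state, 0.30, is smaller than that of C9-B1, 0.55. In terms of progress, C9-B1 has made 58% of its change in bond order at the transition state, and C5-Cl7 has made 29% of its change in bond order. And the third bond? B1-Cl7 has made 41% of its change in bond order. Does its change go with one of the new bonds? Along the path C5-Cl7 and B1-Cl7 change together. And where does the saddle point lie between the two ends? On average the three forming and breaking bonds stand at 43% of their change in bond order at the transition state, and this is a central transition state.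

Which way does the electron density go? Partner A has given up 0.20 e of charge at the transition state, and partner B has taken up 0.20 e of charge at the transition state.

Now for your question about cost. Before any energy, a word on convention: here the level is B3LYP-D3(BJ)/def2-TZVP//B3LYP-D3(BJ)/def2-SVP in the gas phase, energies are told in electronic energy with zero-point energy and a barrier is measured from the complex of the two partners, save where something else is named. What does the bending of each partner demand? The electronic distortion energy of partner A at B3LYP-D3(BJ)/def2-SVP in the gas phase, 14.4 kcal/mol, is smaller than that of partner B, 25.1 kcal/mol. On the other side of the ledger stands an electronic interaction energy of -20.2 kcal/mol between the two distorted partners at the transition state at B3LYP-D3(BJ)/def2-SVP in the gas phase. How high is the pass, then? The calculation gives a barrier that comes to 27.2 kcal/mol above the complex of the two partners, in electronic energy with zero-point energy at B3LYP-D3(BJ)/def2-TZVP//B3LYP-D3(BJ)/def2-SVP in the gas phase. And where does the step end? Beyond the pass comes a reaction energy of -3.7 kcal/mol between the minima at the two ends of the path, in electronic energy with zero-point energy at B3LYP-D3(BJ)/def2-TZVP//B3LYP-D3(BJ)/def2-SVP in the gas phase.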